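The forecaster thought first of an intramolecular alkyl transfer on seeing `N[C:9](=[O:8])[NH:1][CH2:6]CO` beside `N[C+:9]([O:8][CH2:6]CO)[NH-:1]`. The drawn structures show what changes: N1-C6 breaks and O8-C6 forms, and both N1 and O8 are bonded to C9. The reacting atoms N1, C9, O8 and C6 thus make up a ring of four atoms at the saddle point.

The forecaster reasoned that a saturated carbon held in so small a ring could not reach the collinear arrangement that a substitution would prefer. It reasoned that the migrating carbon would be left with two long and weak partial bonds. The forecaster expected a very high barrier, since it thought that neither the terminal amino group nor the side-chain hydroxyl group would help the transition state selectively. The forecaster judged the product to be the less stable side, and it argued that the carbonyl double bond would be traded for weaker bonding in the product. The forecaster concluded that the transition state should be late, and it expected the forming bond to be somewhat shorter there than the breaking one.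

The geometry comes before the energies. The calculation gives N1-C6 measuring 1.47 Å in the reactant as the data set optimised it and O8-C6 measuring 1.45 Å in the product as the data set optimised it. At the saddle point the calculation gives lengths of 2.13 Å for O8-C6 and 2.28 Å for N1-C6 at the transition state, and the vibrational analysis gives a single imaginary frequency of 545i cm-1.

How far has each bond come at that geometry? A word on definitions is needed here: the charges are IAO charges and the bond orders are of Wiberg's kind, in the IAO basis, at B3LYP-D3(BJ)/def2-SVP on the data set's geometries. The calculation gives an O8-C6 bond order of 0.36 at the transition state and an N1-C6 bond order of 0.34. The two bonds of the urea unit that share C9 respond as well, with a C9-O8 bond order of 1.27 and a C9-N1 bond order of 1.52. Expressed as shares of each bond's change, O8-C6 has made 39% of its change in bond order, and N1-C6 has made 66% of its change in bond order. On the comparison of the two: N1-C6 is further along than O8-C6 at the transition state. As an average, the two forming and breaking bonds have made 53% of their change in bond order on average at the transition state, and the calculation assigns a synchronicity of 0.75 at the transition state. The charges describe the same geometry from another side. For N1 the calculation gives a charge of -0.35 e on N1 in the reactant as the data set optimised it and a charge of -0.56 e on N1 at the transition state. For C6 it gives a charge of -0.15 e on C6 in the reactant as the data set optimised it and a charge of -0.04 e on C6 at the transition state.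

The energies need their convention stated: the level is B97-D3/def2-mSVP in the gas phase and the energies are given in electronic energy, unless something else is named; a barrier is counted from the reactant as the data set optimised it. The energies at B97-D3/def2-mSVP are those of the data set of Grambow, Pattanaik and Green; the set checked that the motion of the imaginary mode fits the bonds that change and reports no path followed down from the saddle point; bond orders, charges and any energy named at B3LYP-D3(BJ)/def2-SVP are ours, on the data set's geometries. For the forward step the calculation gives a barrier of 66.3 kcal/mol in electronic energy at B97-D3/def2-mSVP in the gas phase (above the reactant as the data set optimised it). A single-point evaluation on the same geometries gives a barrier of 74.3 kcal/mol in electronic energy at B3LYP-D3(BJ)/def2-SVP//B97-D3/def2-mSVP in the gas phase (above the reactant as the data set optimised it). Between the two sides the calculation gives a reaction energy of 23.7 kcal/mol in electronic energy at B97-D3/def2-mSVP in the gas phase (between the two sides as the data set optimised them). For the back reaction it gives a 42.6 kcal/mol reverse barrier in electronic energy at B97-D3/def2-mSVP in the gas phase (above the product as the data set optimised it).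

The verdicts can now be taken item by item. On the height of the barrier, the blind forecast of 58.0 kcal/mol for the barrier in electronic energy at B97-D3/def2-mSVP in the gas phase (above the reactant as the data set optimised it) came out 8.3 kcal/mol too low. On the forming bond, the blind forecast of 1.98 Å for O8-C6 at the transition state came out 0.15 Å too short, which counts as a hit. On the breaking bond, the forecast of 2.05 Å for N1-C6 came out 0.23 Å too short. On the position of the saddle point, the blind forecast that the transition state would be late does not hold: this is a central transition state.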